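`C=[C:5](C)[O:1]/[C:9](O)=[N:4]/O`

The ring in which the bonds change is a ring of four atoms at the saddle point, C5, O1, C9 and N4, in this step: `C=[C:5](C)[O:1]/[C:9](O)=[N:4]/O>>C=[C:5](C)[N:4](O)[C:9](O)=[O:1]`. In this step a carbon-nitrogen bond forms, a carbon-oxygen bond breaks, a carbon-oxygen single bond becomes a double bond and a carbon-nitrogen double bond becomes a single bond; the steps of its class, steps that start from one molecule, taken from two public data sets and computed anew, all share this pattern of bonds between the same elements. Of a structure only the changing bonds, and which of them have an atom in common, decide on membership; 9 non-hydrogen atoms is the largest member's size.

The reactant is one open-chain molecule in which O1 bridges C5 and C9. C5 is an alkene carbon: besides O1 it bears a methyl group and, through its double bond, a methylene end. C9 bears O1, a hydroxyl group and a double bond to N4. N4 carries a hydroxyl group of its own, and has C9 and that hydroxyl oxygen as its two neighbours. In the same step C5-O1 breaks and C5-N4 forms, C9-O1 rises to a double bond, and C9-N4 drops to a single bond. New in the product are the bond from N4 to C5 and the carbonyl group at C9: N4 bears C5, C9 and its hydroxyl group, C9 bears O1 as carbonyl oxygen beside its hydroxyl group, and O1 has C9 as its one neighbour. C5 bears N4 in the place of O1.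

One level throughout, B3LYP-D3(BJ)/def2-SVP, gas phase, geometries and harmonic frequencies included; in this class one molecule passes through the saddle point; each barrier is taken from the minimum at the reactant end of the path. At absolute zero the vibrations still hold energy, the zero-point energy; its change up to the saddle point corrects the electronic barrier. This step's barrier is 44.6 kcal/mol in electronic energy and 42.9 kcal/mol with zero-point energy: a correction of -1.7 kcal/mol. 46 steps counted for the class: a median correction of -2.1 kcal/mol, four in five between -3.1 kcal/mol and -1.1 kcal/mol; this step's correction lies inside that range. On a further step of the class take 2.1 kcal/mol off the electronic barrier and keep a margin of 1.0 kcal/mol: that held in at least four of five counted steps. Here: 42.5 kcal/mol with the median correction, 42.9 kcal/mol by the calculation: 0.4 kcal/mol apart, inside the margin.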